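What moves along with the barrier when one group on an alkyne is changed across eight members?

I start with the propyl member as drawn: `O=[C:2]=[C:4](Cl)Cl.CCC[C:3]#[C:5]CC>>CCC[C:3]1=[C:5](CC)[C:4](Cl)(Cl)[C:2]1=O`. The two partners are the ketene `O=[C:2]=[C:4](Cl)Cl` and the alkyne `CC[C:5]#[C:3]CCC`. I read the bonds off the labels. Two bonds form. C4-C5 forms between the carbon bearing both chlorines and the alkyne carbon bearing the ethyl group. C2-C3 forms between the carbonyl carbon and the other alkyne carbon. C4-C2 drops to a single bond, and C3-C5 drops from a triple to a double bond. The product `CCC[C:3]1=[C:5](CC)[C:4](Cl)(Cl)[C:2]1=O` holds a four-membered ring of carbon atoms. All eight members make these same bonds from the same ketene, and all eight keep an ethyl group on C5.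

What differs, then? Only the group on C3. It is attached directly to a reacting atom, right beside the new bond C2-C3. I sort the members by the atom that joins this group to C3. Oxygen does so in two members, methoxycarbonyloxy and trifluoromethoxy, as in `CCC#COC(F)(F)F`. A carbon of the furan ring does so in 3-furyl, `CCC#Cc1ccoc1`. A saturated carbon does so in the other five. Among those five, propyl, cyclobutyl and tert-butyl hold carbon and hydrogen alone. The joining carbon of 1,3-dioxolan-2-yl bears two oxygens, and that of difluoromethyl bears two fluorines.

Now the energies, and I fix their setting: the setting, unless another is named: electronic energy, ωB97M-V/def2-TZVP//B3LYP-D3(BJ)/def2-SVP, the gas phase, with a barrier measured from the complex of the two partners. Where do the barriers lie? The highest barriers in electronic energy above the complex of the two partners at ωB97M-V/def2-TZVP//B3LYP-D3(BJ)/def2-SVP in the gas phase in the series are about the same: 18.2 kcal/mol for the trifluoromethoxy member, 18.0 kcal/mol for the difluoromethyl member, 17.7 kcal/mol for the 3-furyl member and 17.3 kcal/mol for the methoxycarbonyloxy member. I set two of the remaining members side by side: the barrier in electronic energy above the complex of the two partners at ωB97M-V/def2-TZVP//B3LYP-D3(BJ)/def2-SVP in the gas phase for the 1,3-dioxolan-2-yl member, 15.9 kcal/mol, is higher than that for the propyl member, 14.8 kcal/mol. Two members are still open. The calculation gives a barrier of 15.5 kcal/mol in electronic energy above the complex of the two partners at ωB97M-V/def2-TZVP//B3LYP-D3(BJ)/def2-SVP in the gas phase for the cyclobutyl member. Beside it I place a barrier of 14.2 kcal/mol in electronic energy above the complex of the two partners at ωB97M-V/def2-TZVP//B3LYP-D3(BJ)/def2-SVP in the gas phase for the tert-butyl member. Across all eight I note a range of 4.0 kcal/mol between the lowest and the highest value of the barrier in electronic energy above the complex of the two partners at ωB97M-V/def2-TZVP//B3LYP-D3(BJ)/def2-SVP in the gas phase in the series.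

I take one quantity at a time, and the reaction energy comes first. I begin with two of the carbon-and-hydrogen groups, with a reaction energy of -53.2 kcal/mol in electronic energy between the minima at the two ends of the path at ωB97M-V/def2-TZVP//B3LYP-D3(BJ)/def2-SVP in the gas phase for the propyl member and a reaction energy of -53.2 kcal/mol in electronic energy between the minima at the two ends of the path at ωB97M-V/def2-TZVP//B3LYP-D3(BJ)/def2-SVP in the gas phase for the cyclobutyl member. Then I write down a reaction energy of -50.8 kcal/mol in electronic energy between the minima at the two ends of the path at ωB97M-V/def2-TZVP//B3LYP-D3(BJ)/def2-SVP in the gas phase for the tert-butyl member and a reaction energy of -53.8 kcal/mol in electronic energy between the minima at the two ends of the path at ωB97M-V/def2-TZVP//B3LYP-D3(BJ)/def2-SVP in the gas phase for the 3-furyl member. The two groups with halogen or extra oxygen on the joining carbon come next, with a reaction energy of -52.6 kcal/mol in electronic energy between the minima at the two ends of the path at ωB97M-V/def2-TZVP//B3LYP-D3(BJ)/def2-SVP in the gas phase for the difluoromethyl member and a reaction energy of -52.5 kcal/mol in electronic energy between the minima at the two ends of the path at ωB97M-V/def2-TZVP//B3LYP-D3(BJ)/def2-SVP in the gas phase for the 1,3-dioxolan-2-yl member. The oxygen-joined pair gives a reaction energy of -63.5 kcal/mol in electronic energy between the minima at the two ends of the path at ωB97M-V/def2-TZVP//B3LYP-D3(BJ)/def2-SVP in the gas phase for the trifluoromethoxy member and a reaction energy of -63.1 kcal/mol in electronic energy between the minima at the two ends of the path at ωB97M-V/def2-TZVP//B3LYP-D3(BJ)/def2-SVP in the gas phase for the methoxycarbonyloxy member. Does the reaction energy go along with the barrier here?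

Among the eight members, in every pair that differs in both, the lower barrier in electronic energy above the complex of the two partners at ωB97M-V/def2-TZVP//B3LYP-D3(BJ)/def2-SVP in the gas phase goes with the higher reaction energy between the minima at the two ends of the path; in six further pairs the barrier differs though the reaction energy does not.

Next comes a length at the transition state. I keep the same groupings. The three carbon-and-hydrogen groups show C4-C5 measuring 2.78 Å at the transition state of the propyl member, C4-C5 measuring 2.75 Å at the transition state of the cyclobutyl member and C4-C5 measuring 2.82 Å at the transition state of the tert-butyl member. The furan member and the two with heteroatoms on the joining carbon show C4-C5 measuring 2.77 Å at the transition state of the 3-furyl member, C4-C5 measuring 2.91 Å at the transition state of the difluoromethyl member and C4-C5 measuring 2.91 Å at the transition state of the 1,3-dioxolan-2-yl member. The oxygen-joined pair shows C4-C5 measuring 2.92 Å at the transition state of the trifluoromethoxy member and C4-C5 measuring 2.95 Å at the transition state of the methoxycarbonyloxy member. Does this distance go along with the barrier?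

Among the eight members, in twelve of the fifteen pairs that differ in both, the lower barrier in electronic energy above the complex of the two partners at ωB97M-V/def2-TZVP//B3LYP-D3(BJ)/def2-SVP in the gas phase goes with the shorter C4-C5 distance at the transition state, in the other three with the longer; in four further pairs the barrier differs though that distance does not.

Now I turn to the electrons. Bond orders are Wiberg bond orders in the IAO basis and charges are IAO charges, at B3LYP-D3(BJ)/def2-SVP. The varied group sits on C3. The next quantity is the charge on that atom at the start of the path. I write down -0.07 e on C3 at the reactant end of the path for the propyl member, -0.08 e on C3 at the reactant end of the path for the cyclobutyl member and -0.07 e on C3 at the reactant end of the path for the tert-butyl member. Then I add -0.07 e on C3 at the reactant end of the path for the 3-furyl member, -0.12 e on C3 at the reactant end of the path for the difluoromethyl member and -0.11 e on C3 at the reactant end of the path for the 1,3-dioxolan-2-yl member. The oxygen-joined pair has 0.08 e on C3 at the reactant end of the path for the trifluoromethoxy member and 0.10 e on C3 at the reactant end of the path for the methoxycarbonyloxy member. Can a straight line be drawn through these? Across the series the barrier in electronic energy above the complex of the two partners at ωB97M-V/def2-TZVP//B3LYP-D3(BJ)/def2-SVP in the gas phase shows no usable straight-line relation with the charge on C3 at the reactant end of the path.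

One question remains: how far have the new bonds come at the saddle point? The transition state is early in all eight members. Which of the two new bonds has come further in the propyl member? C2-C3 is further along than C4-C5 at the transition state of the propyl member. There, C4-C5 stands at 11% of its change in bond order at the transition state of the propyl member, and C2-C3 stands at 53% of its change in bond order. I turn to C2-C3 in the other members. C2-C3 stands at 58% of its change in bond order at the transition state of the cyclobutyl member, and C2-C3 stands at 46% of its change in bond order at the transition state of the tert-butyl member. C2-C3 stands at 52% of its change in bond order at the transition state of the 3-furyl member, and C2-C3 stands at 41% of its change in bond order at the transition state of the difluoromethyl member. C2-C3 stands at 41% of its change in bond order at the transition state of the 1,3-dioxolan-2-yl member. C2-C3 stands at 38% of its change in bond order at the transition state of the trifluoromethoxy member, and C2-C3 stands at 35% of its change in bond order at the transition state of the methoxycarbonyloxy member. Does this share go along with the barrier?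

Among the eight members, in eleven of the fourteen pairs that differ in both, the lower barrier in electronic energy above the complex of the two partners at ωB97M-V/def2-TZVP//B3LYP-D3(BJ)/def2-SVP in the gas phase goes with the larger share of its change in bond order that C2-C3 has made at the transition state, in the other three with the smaller; in five further pairs the barrier differs though that share does not.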